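A: When people quote the barrier of this ring closure, which number do they mean, and how many numbers are there to choose from?

B: The bond to make in `C1CC([N+:4]([CH-:9][CH:6]=[CH2:1])=[CH2:2])C1>>C1CC([N:4]2[CH:9]=[CH:6][CH2:1][CH2:2]2)C1` is C2-C1, and nothing has to break outright. N4-C2 drops to a single bond, C6-C1 drops to a single bond as well, and C9-C6 rises to a double bond. The formal charges on N4 and C9 are gone in the product, and the four-membered ring on N4 is drawn alike on both sides. The product holds a new five-membered ring with the nitrogen and one double bond in it. As drawn, from left to right, this step is a 1,5-electrocyclisation of a C-vinyl azomethine ylide.

Three questions are open. How high is the saddle point above the reactant? What happens to that figure as one energy term after another comes in? And from which point on the path is the count taken?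

For the numbers that follow, the level is ωB97M-V/def2-TZVP//B3LYP-D3(BJ)/def2-SVP in the gas phase and the energies are given in electronic energy, unless something else is named; a barrier is counted from the reactant at its lowest located minimum. Bare electronic energy comes first, and for the saddle point the calculation has a barrier in electronic energy above the reactant at its lowest located minimum at ωB97M-V/def2-TZVP//B3LYP-D3(BJ)/def2-SVP in the gas phase that comes to 9.2 kcal/mol. Now the vibrations enter, one layer at a time. The first correction brings a barrier in electronic energy with zero-point energy above the reactant at its lowest located minimum at ωB97M-V/def2-TZVP//B3LYP-D3(BJ)/def2-SVP in the gas phase that comes to 9.0 kcal/mol. Next in line stands a barrier in enthalpy above the reactant at its lowest located minimum at ωB97M-V/def2-TZVP//B3LYP-D3(BJ)/def2-SVP in the gas phase that comes to 8.3 kcal/mol.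

The free energy of activation is the difference in Gibbs free energy between the saddle point and the starting minimum, the quantity that enters the rate of the step. It comes in as a barrier in free energy (harmonic, 1 atm) above the reactant at its lowest located minimum at ωB97M-V/def2-TZVP//B3LYP-D3(BJ)/def2-SVP in the gas phase that comes to 9.8 kcal/mol. The low modes are a choice of their own, and the other treatment gives a barrier in free energy (low modes after Grimme, 1 atm) above the reactant at its lowest located minimum at ωB97M-V/def2-TZVP//B3LYP-D3(BJ)/def2-SVP in the gas phase that comes to 9.5 kcal/mol. The standard state is the final choice, and the change brings a barrier in free energy (harmonic, 1 M) above the reactant at its lowest located minimum at ωB97M-V/def2-TZVP//B3LYP-D3(BJ)/def2-SVP in the gas phase that comes to 9.8 kcal/mol. Its partner for the other treatment of the low modes is a barrier in free energy (low modes after Grimme, 1 M) above the reactant at its lowest located minimum at ωB97M-V/def2-TZVP//B3LYP-D3(BJ)/def2-SVP in the gas phase that comes to 9.5 kcal/mol.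

From where is the count made? This step has one reactant, so the question of separated partners stays out of it. A second zero remains in view, the end of the path itself, and counting from it brings a barrier in electronic energy above the minimum at the reactant end of the path at ωB97M-V/def2-TZVP//B3LYP-D3(BJ)/def2-SVP in the gas phase that comes to 9.2 kcal/mol.

Where does the step lead? The step has a reaction energy of -43.9 kcal/mol in electronic energy between the minima at the two ends of the path at ωB97M-V/def2-TZVP//B3LYP-D3(BJ)/def2-SVP in the gas phase. The closure shows a reaction energy of -36.9 kcal/mol in electronic energy between the minima at the two ends of the path at B3LYP-D3(BJ)/def2-SVP in the gas phase.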